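`COc1cccc([C:4](=[O:5])[SiH3:7])c1`

C4 has three neighbours: O5 by a double bond, Si7 of the silyl group, and an aryl ring. That ring bears a methoxy group meta to C4. The step as drawn is `COc1cccc([C:4](=[O:5])[SiH3:7])c1>>COc1cccc([C:4][O:5][SiH3:7])c1`. The step drawn here, read from left to right, is a 1,2-shift of silicon from carbon to oxygen in an acylsilane.

What changes between the two sides? The drawing has Si7-O5 as the new bond, while Si7-C4 is lost and C4-O5 drops to a single bond. C4 keeps only the ring and O5 as neighbours.

What would that exchange of bonds cost? The forecaster pictured the product as a carbene supported by the oxygen lone pair and the aryl ring. It reasoned that the new silicon-oxygen bond would be worth more than the lost silicon-carbon bond. It also reasoned that the lost carbonyl pi bond and the new carbene would cost still more. The step should be clearly uphill.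

How high is the pass to that product? The forecaster pictured the silyl group sliding across the carbonyl edge. Silicon was thought to tolerate such bridging. The saddle point should stand only moderately above the product.

Now for the energies. The level is ωB97M-V/def2-TZVP//B3LYP-D3(BJ)/def2-SVP in the gas phase and the energies are given in electronic energy, unless something else is named; a barrier is counted from the reactant at its lowest located minimum. For this saddle point the calculation has a 29.5 kcal/mol barrier in electronic energy above the reactant at its lowest located minimum at ωB97M-V/def2-TZVP//B3LYP-D3(BJ)/def2-SVP in the gas phase. The blind forecast of 29.0 kcal/mol for the barrier in electronic energy above the reactant at its lowest located minimum at ωB97M-V/def2-TZVP//B3LYP-D3(BJ)/def2-SVP in the gas phase came out 0.5 kcal/mol too low, which counts as a hit.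

Does the starting point of the count matter? The path itself reaches a minimum at its reactant end, and that minimum is a starting point of its own. From there the climb comes out as a 28.6 kcal/mol barrier in electronic energy above the minimum at the reactant end of the path at ωB97M-V/def2-TZVP//B3LYP-D3(BJ)/def2-SVP in the gas phase.

What do other levels make of the same structures? On the geometries optimised at B3LYP-D3(BJ)/def2-SVP, the saddle point's and those of the minima on both sides, the barrier in electronic energy above the reactant at its lowest located minimum in the gas phase comes to 36.3 kcal/mol at B3LYP-D3(BJ)/def2-SVP, 32.5 kcal/mol at B3LYP/6-31G(d), 36.5 kcal/mol at ωB97X-D/6-311+G(d,p) and 29.5 kcal/mol at ωB97M-V/def2-TZVP. Two shifts are counted against the level of the geometries. Going from B3LYP-D3(BJ)/def2-SVP to B3LYP/6-31G(d)//B3LYP-D3(BJ)/def2-SVP, in electronic energy in the gas phase, lowers the barrier, counted from the reactant at its lowest located minimum, by 3.8 kcal/mol. For the remaining comparison, going from B3LYP-D3(BJ)/def2-SVP to ωB97X-D/6-311+G(d,p)//B3LYP-D3(BJ)/def2-SVP, in electronic energy in the gas phase, moves the barrier, counted from the reactant at its lowest located minimum, by 0.2 kcal/mol, which counts as about the same.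

Where does the step lead? The path ends at a 26.7 kcal/mol reaction energy in electronic energy between the minima at the two ends of the path at ωB97M-V/def2-TZVP//B3LYP-D3(BJ)/def2-SVP in the gas phase. The path also has a 33.4 kcal/mol reaction energy in electronic energy between the minima at the two ends of the path at B3LYP-D3(BJ)/def2-SVP in the gas phase. The two sides show a 27.6 kcal/mol reaction energy in electronic energy between the separate, relaxed molecules of the two sides at ωB97M-V/def2-TZVP//B3LYP-D3(BJ)/def2-SVP in the gas phase. As for the end of the step, the blind forecast of 21.0 kcal/mol for the reaction energy in electronic energy between the separate, relaxed molecules of the two sides at ωB97M-V/def2-TZVP//B3LYP-D3(BJ)/def2-SVP in the gas phase came out 6.6 kcal/mol too low.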